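`Br/[CH:2]=[CH:4]/[CH:7]=[CH2:1].CN(C)C(=O)[CH:8]=[CH2:5]`

Two carbon-carbon bonds have to be made here: C1-C8 forms and C2-C5 forms. Nothing has to break outright. C1-C7 drops to a single bond, C4-C2 drops to a single bond, C8-C5 drops to a single bond, and C7-C4 rises to a double bond. The diene is `Br/[CH:2]=[CH:4]/[CH:7]=[CH2:1]`, with bromine on C2 and a plain methylene end at C1. Its partner is `CN(C)C(=O)[CH:8]=[CH2:5]`, where C8 carries the dimethylamide group and C5 is the unsubstituted end. The product `CN(C)C(=O)[C@H:8]1[CH2:1][CH:7]=[CH:4][C@@H:2](Br)[CH2:5]1` is a cyclohexene with the bromine and the dimethylamide group on ring carbons that are separated by C5.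

At the saddle point the reacting atoms form a ring of six, the diene is s-cis, and the approach is endo. That saddle point and the minima on both sides were optimised at B3LYP-D3(BJ)/def2-SVP in the gas phase; each of the other levels was then applied to those structures as a single point.

A chemist who reads a barrier in a paper reads it at some level. How much does the number for this one step depend on the level that is named beside it? A word on conventions comes before any energy: what follows is electronic energy at B3LYP-D3(BJ)/def2-SVP in the gas phase wherever nothing else is named, with each barrier counted from the separated molecules.

The shifts come before the barriers, starting with the same method without its dispersion term. For this saddle point, in electronic energy in the gas phase, the change from B3LYP-D3(BJ)/def2-SVP to B3LYP/def2-SVP//B3LYP-D3(BJ)/def2-SVP raises the barrier, counted from the separated molecules, by 11.4 kcal/mol. With the other basis set, in electronic energy in the gas phase, the change from B3LYP-D3(BJ)/def2-SVP to B3LYP/6-31G(d)//B3LYP-D3(BJ)/def2-SVP raises the barrier, counted from the separated molecules, by 11.3 kcal/mol (this shift includes the effect of dropping the dispersion correction). Next in the series, in electronic energy in the gas phase, the change from B3LYP-D3(BJ)/def2-SVP to M06-2X/6-31G(d)//B3LYP-D3(BJ)/def2-SVP raises the barrier, counted from the separated molecules, by 2.5 kcal/mol. For the remaining level, in electronic energy in the gas phase, the change from B3LYP-D3(BJ)/def2-SVP to PBE0-D3(BJ)/def2-SVP//B3LYP-D3(BJ)/def2-SVP lowers the barrier, counted from the separated molecules, by 1.6 kcal/mol.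

Now the barriers themselves. At the geometry's own level the calculation gives a barrier in electronic energy above the separated molecules at B3LYP-D3(BJ)/def2-SVP in the gas phase that comes to 10.4 kcal/mol. The single points on the same structures yield a barrier in electronic energy above the separated molecules at B3LYP/def2-SVP//B3LYP-D3(BJ)/def2-SVP in the gas phase that comes to 21.9 kcal/mol. Then comes a barrier in electronic energy above the separated molecules at B3LYP/6-31G(d)//B3LYP-D3(BJ)/def2-SVP in the gas phase that comes to 21.7 kcal/mol. The next level has a barrier in electronic energy above the separated molecules at M06-2X/6-31G(d)//B3LYP-D3(BJ)/def2-SVP in the gas phase that comes to 13.0 kcal/mol. The list closes with a barrier in electronic energy above the separated molecules at PBE0-D3(BJ)/def2-SVP//B3LYP-D3(BJ)/def2-SVP in the gas phase that comes to 8.9 kcal/mol.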